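The two reactants are `[H]/[N:2]=[CH:4]\O` and `[CH2:8]=[C:3]=[O:5]`, and the product is `O[CH:4]([O:5][C:3]#[CH:8])[NH2:2]`. In the first molecule the carbon C4 is doubly bonded to the nitrogen N2 and also carries a hydroxyl group and one hydrogen; N2 itself bears one hydrogen. In the second molecule the terminal carbon C8 carries H8 and one further hydrogen, and it is doubly bonded to C3, which in turn is doubly bonded to the oxygen O5. Two bonds form and one breaks. N2-H8 forms, C4-O5 forms, and C8-H8 breaks. In the drawn structures C4-N2 drops to a single bond, C3-C8 rises to a triple bond, and the oxygen O5 ends up singly bonded between C3 and C4. The reacting atoms H8, N2, C4, O5, C3 and C8 form a ring of six atoms at the transition state.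

From the structures alone, the forecaster reasoned that the alkynyl ether product is a high-energy species, so the transition state should lie late. The forecaster judged the oxygen O5 to be a poor nucleophile as long as the three-atom unit from C8 to O5 keeps its hydrogen. Removal of H8 by the lone pair on N2 was expected to push negative charge toward O5, and the same transfer was expected to make C4 a better target. The forecaster concluded that C8-H8 would therefore change before C4-O5. It pictured a single transition state, and it expected a second, distinct stage behind it in which the carbon-oxygen bond closes. The forecaster thought the hydrogen on C8 only weakly acidic and N2 only modestly basic, so the barrier should be high.

Following the path needs two conventions. For the energies, the level is B3LYP-D3(BJ)/def2-SVP in the gas phase and the energies are given in electronic energy, unless something else is named; a barrier is counted from the complex of the two partners. For the bonds, by bond order is meant the Wiberg bond order in the IAO basis.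

At the reactant end the thing to look at is where H8 stands between C8 and N2, and how distant O5 is from C4: 1% into the stretch of the path in which the bonds change, the electronic energy at B3LYP-D3(BJ)/def2-SVP in the gas phase stands at 10.8 kcal/mol above the complex of the two partners; N2-H8 is 1.95 Å long (bond order 0.05), C4-O5 is 2.56 Å long (0.01), C8-H8 is 1.12 Å long (0.82).

The next question is where the top of the path lies. The transition state comes at 49% of the stretch of the path in which the bonds change. For the climb to that point the calculation finds a barrier of 36.7 kcal/mol in electronic energy above the complex of the two partners at B3LYP-D3(BJ)/def2-SVP in the gas phase. A single-point energy on the same geometries yields a barrier of 40.2 kcal/mol in electronic energy above the complex of the two partners at ωB97M-V/def2-TZVP//B3LYP-D3(BJ)/def2-SVP in the gas phase. On the height, the blind forecast of 45.0 kcal/mol for the barrier in electronic energy above the complex of the two partners at B3LYP-D3(BJ)/def2-SVP in the gas phase lies 8.3 kcal/mol over the calculated value.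

How do the three bonds share out the stretch? Along the path C8-H8 and N2-H8 change together. The sequence: the blind forecast that C8-H8 would change before C4-O5 along the path holds: along the path C4-O5 lags behind C8-H8. The forecast that the transition state would be late holds: judged by how far the bond changes have come, the transition state is late.

What remains is the carbon-oxygen contact at the product end, with H8 now on nitrogen: 100% into the stretch of the path in which the bonds change, the electronic energy at B3LYP-D3(BJ)/def2-SVP in the gas phase stands at 30.5 kcal/mol above the complex of the two partners; N2-H8 is 1.02 Å long (bond order 0.89), C4-O5 is 1.61 Å long (0.65), C8-H8 is 2.57 Å long (0.01).

As to the form of the path as a whole, the blind forecast that the path would run in two stages does not hold: the path runs in one stage.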